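`C/[CH:3]=[C:1](/[C:5](O)=C/O)[NH2:8]`

Bonds C5-C3 and C5-C1: which is made and which is broken in `C/[CH:3]=[C:1](/[C:5](O)=C/O)[NH2:8]>>C[CH:3](/[C:5](O)=C/O)[C-:1]=[NH2+:8]`? The bonds that change in this step: a carbon-carbon bond forms, a carbon-carbon bond breaks, a carbon-nitrogen single bond becomes a double bond and a carbon-carbon double bond becomes a single bond; the members of its class, steps that start from one molecule, drawn from a public data set and recomputed here, share this pattern. Membership goes by the changing bonds and by which of them share an atom, not by what else the molecule bears; the largest member has 10 non-hydrogen atoms.

What does the reactant hold at the reacting atoms? It is an open chain of five carbon atoms with two carbon-carbon double bonds and no formal charge. One double bond joins C1 and C3; the other joins C5 to an unlabelled carbon that bears a hydroxyl group and one hydrogen. C3 bears a methyl group and one hydrogen. C1 bears the amino group, whose nitrogen is N8, and it is bonded to C5. C5 bears a hydroxyl group of its own.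

What changes between these atoms? C5-C1 breaks and C5-C3 forms. C1-N8 rises to a double bond and C1-C3 drops to a single bond.

What is new in the product? C3 now bears C5 as well as its methyl group, its hydrogen and C1. C1 has two neighbours, C3 and N8, and carries a formal negative charge. N8 bears two hydrogens and a formal positive charge.

And at the saddle point? There C1, C3 and C5 form a three-membered ring, and N8 lies outside it.

In this class one molecule passes through the saddle point; level, geometries and harmonic frequencies: B3LYP-D3(BJ)/def2-SVP; an ideal gas, 298.15 K, 1 atm; barriers count from the minimum at the reactant end of the path. A Gibbs free energy of activation adds to the electronic barrier the changes in zero-point energy, thermal enthalpy and, times minus the temperature, entropy. This step's barrier goes from 62.5 kcal/mol in electronic energy to 61.2 kcal/mol in free energy: by -1.3 kcal/mol. 110 steps of the class are counted: their median correction is -1.6 kcal/mol, and four of five run from -2.5 kcal/mol to -0.8 kcal/mol; this step's correction lies inside that range. To estimate a further step of this class, take 1.6 kcal/mol off its electronic barrier and expect to be within 0.9 kcal/mol, as for at least four in five counted steps. Tried on this step: 62.5 kcal/mol with 1.6 kcal/mol taken off comes to 60.9 kcal/mol; the calculation gives 61.2 kcal/mol: 0.3 kcal/mol off, inside the margin.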